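`C1CC1[N+:2](=[CH2:8])[O-:3].C[C:5](C(F)(F)F)=[CH2:1]>>C[C@:5]1(C(F)(F)F)[CH2:8][N:2](C2CC2)[O:3][CH2:1]1`

`C1CC1[N+:2](=[CH2:8])[O-:3].C[C:5](CO)=[CH2:1]>>C[C@:5]1(CO)[CH2:8][N:2](C2CC2)[O:3][CH2:1]1`

Each of the two reactions drawn here, read from left to right, is a 1,3-dipolar cycloaddition of a nitrone to an alkene.

What stays the same in both reactions is the nitrone: a methylene carbon, C8, is double-bonded to N2, and N2 carries a cyclopropyl ring and the oxygen O3. N2 has the formal plus charge and O3 the formal minus. The other partner is in both cases an alkene with a methylene end, C1, double-bonded to C5, and C5 carries a methyl group. Two bonds form, the same two in both reactions: C8-C5 and O3-C1. No bond breaks outright as drawn. C8-N2 drops to a single bond, and C5-C1 drops to a single bond. The one group that is changed is the other substituent on C5: the trifluoromethyl member has a trifluoromethyl group there, and the hydroxymethyl member has a hydroxymethyl group. It therefore stands directly on an atom that gains a bond, and its own atoms are not among the reacting ones. Each product is a saturated five-membered ring of C8, N2, O3, C1 and C5. N2 still carries the cyclopropyl ring, and the formal charges are gone. C5 ends up with four carbon neighbours: C8, C1, the methyl group and the changed group.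

Electronic energy and the gas phase apply to every barrier here; the energies at both levels rest on the geometries optimised at B3LYP-D3(BJ)/def2-SVP; for either member a barrier is the height above the separated molecules; no lower barrier is named where the two lie within 1.0 kcal/mol.

At B3LYP-D3(BJ)/def2-SVP, the trifluoromethyl member has a barrier of 6.5 kcal/mol and the hydroxymethyl member one of 10.4 kcal/mol; the trifluoromethyl member's is the lower by 3.9 kcal/mol.

At B3LYP-D3(BJ)/def2-TZVP one finds a barrier of 12.7 kcal/mol for the trifluoromethyl member and of 15.4 kcal/mol for the hydroxymethyl member: the two lie 2.7 kcal/mol apart, and the trifluoromethyl member has the lower barrier.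

From B3LYP-D3(BJ)/def2-SVP to B3LYP-D3(BJ)/def2-TZVP the trifluoromethyl member's barrier moves by +6.2 kcal/mol and the hydroxymethyl member's by +5.0 kcal/mol; the gap between the two, counted as the hydroxymethyl member's barrier less the trifluoromethyl member's, changes from +3.9 kcal/mol to +2.7 kcal/mol, by 1.2 kcal/mol.

With 348 pairs of 443 reactions of this class counted, the same change of level moves a barrier by 5.6 kcal/mol in the median and a pair's gap by 0.5 kcal/mol, sizes without sign; eight of ten gaps move by 1.0 kcal/mol or less; where the gap is called at B3LYP-D3(BJ)/def2-SVP, in 252 pairs, the order holds at B3LYP-D3(BJ)/def2-TZVP in 223, turns in 2 and is too close to call in 27; this pair is among those counted.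

With a further pair of the class in view, the gap at B3LYP-D3(BJ)/def2-TZVP is usually found within 1.0 kcal/mol of the gap at B3LYP-D3(BJ)/def2-SVP; a single barrier is another matter: its median move, 5.6 kcal/mol, is at least twice the gap's, 0.5 kcal/mol; how true either level is lies outside these numbers.

Here the gap moves by 1.2 kcal/mol, which is beyond the allowance of 1.0 kcal/mol; and the order stands: the lower barrier is the trifluoromethyl member's at B3LYP-D3(BJ)/def2-SVP and at B3LYP-D3(BJ)/def2-TZVP.

How often such an estimate holds was counted on some computed cases of the class; for further cases it may hold less often.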